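What does this step do to its atoms, and what stands on each side of the arrow?

Begin with the groups on the reacting atoms in the drawing: `CCOC(=O)[C@@:8]1(C(F)(F)F)[CH2:4][C:6](=O)[O:7]1>>CCOC(=O)[C:8](C(F)(F)F)=[CH2:4].O=[C:6]=[O:7]`. C8 carries an ethyl ester group and a trifluoromethyl group, C4 is a methylene carbon with two hydrogens, and C6 bears a carbonyl oxygen.

As drawn, from left to right, this step is a loss of carbon dioxide from a beta-lactone ([2+2] cycloreversion to an alkene).

The reactant has one ring of four atoms. C8 is bonded to O7 and C4 inside it, C4 to C6, and C6 to O7. C8 is a stereocentre as drawn, with four different groups on it.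

The right side holds two separate molecules. One is an alkene, `[CH2:4]=[C:8](C(=O)OCC)C(F)(F)F`, and the other is carbon dioxide, `O=[C:6]=[O:7]`. Two bonds of the ring are gone on the product side: C4-C6 breaks and C8-O7 breaks. No pair of atoms that stood apart in the reactant is bonded on the product side. C4-C8, drawn single in the reactant, rises to a double bond, the one double bond of the alkene's carbon chain. O7-C6 also rises to a double bond, and C6 then has two double bonds to oxygen. C8 ends with three neighbours, the ester group, the trifluoromethyl group and C4, and is a stereocentre no longer.

The comparison is of electronic energies in the gas phase; reaction energies are differences between the separate, relaxed molecules of the two sides; both levels are run on one set of geometries, from B3LYP-D3(BJ)/def2-SVP. From B3LYP-D3(BJ)/def2-SVP to B3LYP-D3(BJ)/def2-TZVP this step's reaction energy goes from -14.4 kcal/mol to -20.7 kcal/mol; the shift is -6.3 kcal/mol. For this class (172 counted steps), the median shift is -6.0 kcal/mol and eight of ten fall between -6.7 kcal/mol and -5.1 kcal/mol; this step, one of those counted, lies inside that span. For a further step in this class, take 6.0 kcal/mol off its reaction energy at B3LYP-D3(BJ)/def2-SVP to estimate the one at B3LYP-D3(BJ)/def2-TZVP, allowing 0.9 kcal/mol, as far as that span reaches from the median; such a margin covers the move from one level to the other and says nothing of the error left at the second. This step by the rule: -14.4 kcal/mol less 6.0 kcal/mol comes to -20.4 kcal/mol; at B3LYP-D3(BJ)/def2-TZVP the calculation gives -20.7 kcal/mol; the difference, 0.3 kcal/mol, is inside the margin.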